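`N[C:6](O)=[O:9].O=[C:5]=[N:2]O`

Two bonds have to be made: C6-N2 forms and O9-C5 forms. No bond of the drawing breaks outright. I start from `N[C:6](O)=[O:9]` and `O=[C:5]=[N:2]O` and I want `N[C:6]1(O)[O:9][C:5](=O)[N:2]1O`.

I read the labels. C6 carries an amino group, a hydroxyl group and the doubly bonded O9. C5 stands between an oxygen and N2, and N2 carries a hydroxyl group. In the product C6-O9 drops to a single bond. N2-C5 drops to a single bond as well. The other oxygen on C5 stays doubly bonded.

I count the reacting atoms: C6, O9, C5, N2. At the saddle point these four form a ring of four atoms. Good. That is the step.

Now the energy. How high is the barrier, and how does the number move when the level changes? I fix the convention and keep to it: barriers are counted from the separated molecules; unless something else is named they are given in electronic energy, in the gas phase, at B3LYP-D3(BJ)/def2-SVP. The saddle point and the minima on both sides were optimised at B3LYP-D3(BJ)/def2-SVP; every other level is a single point on those geometries.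

I begin with the geometry's own level. There the calculation gives a barrier of 17.1 kcal/mol in electronic energy above the separated molecules at B3LYP-D3(BJ)/def2-SVP in the gas phase.

Next I keep the functional and the basis set and take the dispersion term away. The calculation then gives a barrier of 20.8 kcal/mol in electronic energy above the separated molecules at B3LYP/def2-SVP//B3LYP-D3(BJ)/def2-SVP in the gas phase. What does that term do here? By the calculation, at B3LYP-D3(BJ)/def2-SVP, in electronic energy, the D3(BJ) dispersion term lowers the barrier, counted from the separated molecules, by 3.8 kcal/mol.

Then I change functional and basis set. The calculation gives a barrier of 19.0 kcal/mol in electronic energy above the separated molecules at ωB97M-V/def2-TZVP//B3LYP-D3(BJ)/def2-SVP in the gas phase. Which way is the shift against the geometry's own level? By the calculation, going from B3LYP-D3(BJ)/def2-SVP to ωB97M-V/def2-TZVP//B3LYP-D3(BJ)/def2-SVP, in electronic energy in the gas phase, raises the barrier, counted from the separated molecules, by 1.9 kcal/mol.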